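In `O[NH:1][NH:8][C:4]#[CH:3]` the nitrogen N1 carries a hydroxyl group, the hydrogen H1 and the neighbouring nitrogen N8. N8 bears a hydrogen of its own and is bonded to C4, one end of a terminal alkyne whose other end is C3. The chain from H1 through N1, N8 and C4 to C3 thus links the hydrogen that leaves to the carbon that receives it. The product `O/[N:1]=[NH+:8]/[C-:4]=[CH2:3]` shows what has to happen. The bond N1-H1 breaks, and the bond C3-H1 forms, which turns C3 into a methylene end. The triple bond C4-C3 drops to a double bond, and the single bond N1-N8 rises to a double bond. As drawn, the product holds a positive formal charge on N8 and a negative one on C4, whereas the reactant is drawn with no formal charges at all. The hydroxyl group on N1 and the hydrogen on N8 stay where they are.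

Two questions are open once the structures have been read. How high is the barrier for carrying H1 from N1 to C3, and how does the charge-separated product stand in energy against the reactant? A third question concerns the number itself: what does the barrier come to when other levels are applied as single points to the same set of optimised structures?

A convention comes before any energy: unless something else is named, an energy here is an electronic energy at B3LYP-D3(BJ)/def2-SVP in the gas phase, and a barrier is counted from the minimum at the reactant end of the path. For the hydrogen shift the calculation finds a 51.0 kcal/mol barrier in electronic energy above the minimum at the reactant end of the path at B3LYP-D3(BJ)/def2-SVP in the gas phase. The product end of the path corresponds to a 10.3 kcal/mol reaction energy in electronic energy between the minima at the two ends of the path at B3LYP-D3(BJ)/def2-SVP in the gas phase.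

The next level to consider yields a 60.5 kcal/mol barrier in electronic energy above the minimum at the reactant end of the path at M06-2X/def2-TZVP//B3LYP-D3(BJ)/def2-SVP in the gas phase. Its result for the product side is a 20.7 kcal/mol reaction energy in electronic energy between the minima at the two ends of the path at M06-2X/def2-TZVP//B3LYP-D3(BJ)/def2-SVP in the gas phase. Set against the geometry's own level, in electronic energy in the gas phase, the change from B3LYP-D3(BJ)/def2-SVP to M06-2X/def2-TZVP//B3LYP-D3(BJ)/def2-SVP raises the barrier, counted from the minimum at the reactant end of the path, by 9.5 kcal/mol.

The remaining level assigns to the same saddle point a 57.4 kcal/mol barrier in electronic energy above the minimum at the reactant end of the path at ωB97M-V/def2-TZVP//B3LYP-D3(BJ)/def2-SVP in the gas phase. With it comes a 19.2 kcal/mol reaction energy in electronic energy between the minima at the two ends of the path at ωB97M-V/def2-TZVP//B3LYP-D3(BJ)/def2-SVP in the gas phase. Here, in electronic energy in the gas phase, the change from B3LYP-D3(BJ)/def2-SVP to ωB97M-V/def2-TZVP//B3LYP-D3(BJ)/def2-SVP raises the barrier, counted from the minimum at the reactant end of the path, by 6.5 kcal/mol.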